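How does the methyl group get from bromine to the ring nitrogen in this reaction, and how high is the climb on the way?

Let us start with what the drawing shows. `CCOc1ccc[n:8]c1.[CH3:3][Br:5]>>CCOc1ccc[n+:8]([CH3:3])c1.[Br-:5]` On the left, N8 is a ring atom with no substituent of its own, and both of its ring neighbours are carbons that carry hydrogen. The ethoxy group stands on a ring carbon two bonds away from N8. The other partner has C3 carrying three hydrogens and Br5. Comparing the two sides, N8-C3 forms and C3-Br5 breaks, and those are the only two bonds that change. On the right, N8 has a positive formal charge, and Br5 stands alone as bromide with a negative one.

As drawn, from left to right, this step is a Menshutkin-type alkylation of an azine at nitrogen by an alkyl halide.

From the structures alone, the forecaster pictured N8 attacking C3 from the back side and pushing out Br5. Neither bond change was expected to clearly precede the other. The forecaster argued that making two ions from neutral partners would be uphill at the bond-making stage. It concluded that the new bond should be substantially formed at the crossing, and that the transition state would be late. It also expected one stage only, with the path descending from a single transition state to the ion pair. For the height, the forecaster thought the ethoxy group would slightly blunt N8, and that the polar medium would lower the barrier.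

Now we can follow the path itself. Energies are given in electronic energy at B3LYP-D3(BJ)/ma-def2-SVP (with p functions on hydrogen) in a conductor-like polarizable continuum model of acetonitrile, unless something else is named, and a barrier is counted from the complex of the two partners; the geometries were optimised in that medium too. The charges are IAO charges and the bond orders are of Wiberg's kind, in the IAO basis. Keep your eye on N8, C3 and Br5 during the climb.

27% into the stretch of the path in which the bonds change, the electronic energy at B3LYP-D3(BJ)/ma-def2-SVP (with p functions on hydrogen) in a conductor-like polarizable continuum model of acetonitrile stands at 10.1 kcal/mol above the complex of the two partners; N8-C3 is 2.35 Å long (bond order 0.15), C3-Br5 is 2.19 Å long (0.78).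

Where does the transition state lie? The transition state comes at 44% of the stretch of the path in which the bonds change. As for its character, the blind forecast that the transition state would be late does not hold: judged by how far the bond changes have come at the transition state, 38% on average (under 40% early, over 60% late), the transition state is early; the per cent of the stretch says where it lies on the way, which is another measure.

How high does that point stand? The computed answer is a 17.3 kcal/mol barrier in electronic energy above the complex of the two partners at ωB97M-V/def2-TZVP//B3LYP-D3(BJ)/ma-def2-SVP (with p functions on hydrogen) in a conductor-like polarizable continuum model of acetonitrile. The path itself carries a 12.8 kcal/mol barrier in electronic energy above the complex of the two partners at B3LYP-D3(BJ)/ma-def2-SVP (with p functions on hydrogen) in a conductor-like polarizable continuum model of acetonitrile. The blind forecast of 22.0 kcal/mol for the barrier in electronic energy above the complex of the two partners at B3LYP-D3(BJ)/ma-def2-SVP (with p functions on hydrogen) in a conductor-like polarizable continuum model of acetonitrile lies 9.2 kcal/mol over the calculated value.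

On the far side, return to N8, C3 and Br5.

97% into the stretch of the path in which the bonds change, the electronic energy at B3LYP-D3(BJ)/ma-def2-SVP (with p functions on hydrogen) in a conductor-like polarizable continuum model of acetonitrile stands at 14.0 kcal/mol below the complex of the two partners; N8-C3 is 1.59 Å long (bond order 0.88), C3-Br5 is 2.90 Å long (0.05). The point at 97% of that stretch is not the path's end: its energy stands 8.7 kcal/mol above the minimum at the product end of the path. The calculation gives a reaction energy of -22.7 kcal/mol in electronic energy between the minima at the two ends of the path at B3LYP-D3(BJ)/ma-def2-SVP (with p functions on hydrogen) in a conductor-like polarizable continuum model of acetonitrile. The forecast that making the two ions would be uphill does not hold at this level.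

And the shape of the path? The blind forecast that the path would run in one stage holds: along the path the bonds change in one stage. The forecast that the two bonds would change together along the path is left without a verdict here.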